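Which bonds have to be made and broken in `C[C:6](/[CH:5]=[C:8](/c1cccc(C(F)(F)F)c1)[CH:7]=[CH2:1])=[C:9]=O>>C[C:6]1=[CH:5][C:8](c2cccc(C(F)(F)F)c2)=[CH:7][CH2:1][C:9]1=O`? As drawn, C9-C1 forms and none breaks. C9 is the ketene carbon that bears the oxygen, C1 is the methylene end of the chain, and the chain runs from C1 through C7, C8, C5 and C6 to C9. The new bond joins its two ends. C7-C1 drops to a single bond, C5-C8 drops to a single bond, and C9-C6 drops to a single bond. C6-C5 rises to a double bond, and C8-C7 rises to a double bond. The methyl group stands on C6, and the aryl ring with its trifluoromethyl group stands on C8. The product carries a six-membered ring.

As drawn, from left to right, this step is a six-electron ring closure of a dienylketene to a cyclohexa-2,4-dienone.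

The drawing gives no height for this closure, and a sceptic asks what a height would even mean. From which point is the climb counted, and in which kind of energy? Does the figure stay put when the structures stay and the method for their energies changes? Does a continuum around the molecule move it? The terms come first: unless something else is named, an energy here is an electronic energy at ωB97M-V/def2-TZVP on geometries from B3LYP-D3(BJ)/def2-SVP in the gas phase, and a barrier is counted from the minimum at the reactant end of the path.

With those terms fixed, how high is the saddle point? The calculation finds a barrier of 10.1 kcal/mol in electronic energy above the minimum at the reactant end of the path at ωB97M-V/def2-TZVP//B3LYP-D3(BJ)/def2-SVP in the gas phase.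

Can that figure be quoted alone? The structures now stay as they are, and each method brings its own number. Side by side, the barrier in electronic energy above the minimum at the reactant end of the path in the gas phase, always with the saddle point and the minima on both sides as optimised at B3LYP-D3(BJ)/def2-SVP, comes to 6.4 kcal/mol at B3LYP-D3(BJ)/def2-SVP, 6.1 kcal/mol at B3LYP-D3(BJ)/6-31G(d), 6.2 kcal/mol at PBE0-D3(BJ)/def2-TZVP, 10.1 kcal/mol at ωB97X-D/6-311+G(d,p) and 10.1 kcal/mol at ωB97M-V/def2-TZVP.

What does each comparison look like when the reference is the method that made the geometries? Take the first comparison: in electronic energy in the gas phase, the change from B3LYP-D3(BJ)/def2-SVP to B3LYP-D3(BJ)/6-31G(d)//B3LYP-D3(BJ)/def2-SVP moves the barrier, counted from the minimum at the reactant end of the path, by 0.3 kcal/mol, which counts as about the same. Next comes a second: in electronic energy in the gas phase, the change from B3LYP-D3(BJ)/def2-SVP to PBE0-D3(BJ)/def2-TZVP//B3LYP-D3(BJ)/def2-SVP moves the barrier, counted from the minimum at the reactant end of the path, by 0.2 kcal/mol, which counts as about the same. Then comes a third: in electronic energy in the gas phase, the change from B3LYP-D3(BJ)/def2-SVP to ωB97X-D/6-311+G(d,p)//B3LYP-D3(BJ)/def2-SVP raises the barrier, counted from the minimum at the reactant end of the path, by 3.7 kcal/mol.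

The surroundings are the remaining question, and each solvent has to be asked under two continuum models. For the first solvent, going from the gas phase to a conductor-like polarizable continuum model of toluene at B3LYP-D3(BJ)/def2-SVP, in electronic energy, moves the barrier, counted from the minimum at the reactant end of the path, by 0.3 kcal/mol, which counts as about the same, and going from the gas phase to the SMD (solvation model based on density) continuum model of toluene at B3LYP-D3(BJ)/def2-SVP, in electronic energy, moves the barrier, counted from the minimum at the reactant end of the path, by 0.5 kcal/mol, which counts as about the same. For the second solvent, going from the gas phase to a conductor-like polarizable continuum model of acetonitrile at B3LYP-D3(BJ)/def2-SVP, in electronic energy, moves the barrier, counted from the minimum at the reactant end of the path, by 0.5 kcal/mol, which counts as about the same, and going from the gas phase to the SMD (solvation model based on density) continuum model of acetonitrile at B3LYP-D3(BJ)/def2-SVP, in electronic energy, moves the barrier, counted from the minimum at the reactant end of the path, by 0.7 kcal/mol, which counts as about the same.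

Where does the step lead, once the ring has closed? The closure has a -33.3 kcal/mol reaction energy in electronic energy between the minima at the two ends of the path at ωB97M-V/def2-TZVP//B3LYP-D3(BJ)/def2-SVP in the gas phase. The step has a -32.8 kcal/mol reaction energy in electronic energy between the minima at the two ends of the path at B3LYP-D3(BJ)/def2-SVP in the gas phase.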